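`C1CC1/[CH:5]=[S+:9]/[O-:3].C[C:6]#[C:8]c1ccoc1`

I begin with what is drawn. One partner is `[O-:3]/[S+:9]=[CH:5]/C1CC1`: C5 carries a cyclopropyl group and a double bond to S9, and S9 carries O3. The other partner is an alkyne with a methyl group on C6. On C8 sits the group that varies: 3-furyl in `C[C:6]#[C:8]c1ccoc1`, bromine in `C[C:6]#[C:8]Br`. Two bonds form, C5-C8 and O3-C6. The reacting atoms make a ring of five atoms. That puts the change directly on an atom that gains a bond.

What would one expect from these structures? The forecaster reasoned that the negatively charged oxygen would make the sulfur partner the nucleophile. It thought an alkyne with fewer electrons should then react with a lower barrier. Bromine on C8 was expected to withdraw electrons and to lower the accepting orbital of the alkyne. The forecaster thought bromine would also offer little resistance to the approach of C5. It expected the 3-furyl group to give up part of its conjugation with the triple bond. The forecaster reasoned that this ring would also take up space near the new bond at C8. It expected delocalization into the ring to offset part of these costs. The forecaster concluded that the bromo member would have the lower barrier. It also put a figure on the gap between the two members.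

Now I need energies. Barriers are counted from the separated molecules; unless something else is named they are given in electronic energy, in the gas phase, at ωB97M-V/def2-TZVP//B3LYP-D3(BJ)/def2-SVP. On the order of the two members: the blind forecast that the bromo member would have the lower barrier holds: the barrier in electronic energy above the separated molecules at ωB97M-V/def2-TZVP//B3LYP-D3(BJ)/def2-SVP in the gas phase for the bromo member, 20.3 kcal/mol, is lower than that for the 3-furyl member, 22.0 kcal/mol. The blind forecast of 2.0 kcal/mol for the gap by which the bromo member would lie below the other, both barriers taken in electronic energy above the separated molecules at ωB97M-V/def2-TZVP//B3LYP-D3(BJ)/def2-SVP in the gas phase, came out 0.3 kcal/mol too large, which counts as a hit. With the group on C8 changed from bromo to 3-furyl, the barrier in electronic energy above the separated molecules at ωB97M-V/def2-TZVP//B3LYP-D3(BJ)/def2-SVP in the gas phase of the 3-furyl member lies 1.7 kcal/mol above that of the bromo member.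

I commit to that and turn to the transition states. The bond orders are of Wiberg's kind, in the IAO basis and the charges are IAO charges, at B3LYP-D3(BJ)/def2-SVP. I take the two new bonds in the 3-furyl member. At the transition state of the 3-furyl member, C5-C8 and O3-C6 are about equally far along. How evenly do the bonds change in each member? The synchronicity at the transition state of the bromo member, 0.90, is smaller than that at the transition state of the 3-furyl member, 0.99. Next I compare the mean progress and the other reacting atoms. The two members are about the same in the mean share of their change in bond order that the two forming bonds have made, the charge on C5, the charge on O3 and the charge on C6, all at the transition state.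

That leaves C8, the atom that holds the change. The charge on C8 at the transition state of the 3-furyl member, -0.12 e, is more positive than that at the transition state of the bromo member, -0.25 e. Where on the path do these saddle points stand? The transition state is early in both members.

Where does the step end? I read off both products. The reaction energy in electronic energy between the separate, relaxed molecules of the two sides at ωB97M-V/def2-TZVP//B3LYP-D3(BJ)/def2-SVP in the gas phase for the 3-furyl member, -51.8 kcal/mol, is higher than that for the bromo member, -58.2 kcal/mol.

I have one more pair of barriers to read. The barrier in electronic energy above the separated molecules at B3LYP-D3(BJ)/def2-SVP in the gas phase for the 3-furyl member, 12.0 kcal/mol, is higher than that for the bromo member, 10.5 kcal/mol.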